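In `N#[C:3][NH:6]C[CH:9]=[O:2]>>N#[C:3][O:2][CH:9]1C[NH:6]1` a cyano group, C3 with its nitrile nitrogen, sits on the nitrogen N6, and a methylene group links N6 to the aldehyde carbon C9. In this step a carbon-nitrogen bond forms, a carbon-oxygen bond forms, a carbon-nitrogen bond breaks and a carbon-oxygen double bond becomes a single bond; the steps of its class, steps that start from one molecule, taken from two public data sets and computed anew, all share this pattern of bonds between the same elements. Membership goes by the changing bonds and by which of them share an atom, not by what else the molecule bears; the largest member has 9 non-hydrogen atoms.

What else sits at the reacting atoms? N6 bears one hydrogen besides its bonds to C3 and the methylene carbon. C9 bears one hydrogen besides its bond to that methylene carbon and its double bond to O2. O2 is terminal, bonded to C9 alone. C3 is the carbon of the nitrile triple bond, and the other end of that triple bond is a bare nitrogen.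

Which bonds change, and between which atoms? N6-C3 breaks and C3-O2 forms: the cyano carbon exchanges nitrogen for oxygen. N6-C9 forms, and C9-O2 drops to a single bond. At the saddle point the reacting atoms N6, C3, O2 and C9 form a ring of four atoms.

What is new in the product? In `N#[C:3][O:2][CH:9]1C[NH:6]1` a three-membered ring joins N6, C9 and the methylene carbon, and O2 on C9 now bears the cyano group.

In this class one molecule passes through the saddle point; its barriers here are measured from the minimum at the reactant end of the path, at B3LYP-D3(BJ)/def2-SVP, gas phase, on that level's own geometries and harmonic frequencies. The zero-point energy is the vibrational energy left at absolute zero; the saddle point's share less the starting point's is added to the electronic barrier. This step's barrier is 81.0 kcal/mol in electronic energy and 80.6 kcal/mol with zero-point energy: a correction of -0.4 kcal/mol. Over 104 counted steps of the class: a median correction of -1.8 kcal/mol, -3.2 kcal/mol to -0.8 kcal/mol for four in five; this step's correction lies over that range. The rule to carry over: electronic barrier less 1.8 kcal/mol gives the barrier with zero-point energy, within 1.4 kcal/mol for at least four in five counted steps. Here: 79.2 kcal/mol with the median correction, 80.6 kcal/mol by the calculation: 1.4 kcal/mol apart, inside the margin; the margin is the longer of that range's two sides from the median, so a step beyond the end nearer the median can still lie inside it.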